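In `CCO[C:3]1=[CH:8][C@H:4]2[CH2:11][CH2:1][C@@H:9]1[C:5](C#N)=[C:7]2C#N>>CCO[c:3]1[cH:8][cH:4][c:7](C#N)[c:5](C#N)[cH:9]1.[CH2:11]=[CH2:1]`, the bonds to break are C4-C11 and C9-C1. The step drawn here, read from left to right, is a retro-Diels-Alder loss of an alkene from a bicyclooctadiene to an arene.

The reactant, `CCO[C:3]1=[CH:8][C@H:4]2[CH2:11][CH2:1][C@@H:9]1[C:5](C#N)=[C:7]2C#N`, is a bicycle with C4 and C9 as its bridgeheads, and three two-carbon bridges run between them. One bridge is C8 and C3, joined by a double bond, with a hydrogen on C8 and an ethoxy group on C3, attached through its oxygen. The second bridge is C7 and C5, also joined by a double bond, with one cyano group on each carbon. The third bridge is C11 and C1, two methylene groups joined by a single bond, and it carries nothing but hydrogen. C4 and C9 each hold one hydrogen.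

Two molecules stand on the product side. One is `CCO[c:3]1[cH:8][cH:4][c:7](C#N)[c:5](C#N)[cH:9]1`, a benzene ring made of six carbons, in the order C3, C8, C4, C7, C5, C9. The ethoxy group sits on C3, the two cyano groups sit on the neighbouring carbons C7 and C5, and C8, C4 and C9 each hold a hydrogen. The other molecule is ethene, `[CH2:11]=[CH2:1]`, made of C11 and C1.

No pair of atoms that is unbonded in the reactant is bonded in the products. C1-C11 rises to a double bond. C4-C8, C4-C7, C3-C9 and C9-C5 are drawn single in the reactant, and each gains double-bond character in the arene. C8-C3 and C5-C7 are drawn double in the reactant and are ring bonds of the arene in the product.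

All energies are electronic energies in the gas phase; the geometries come from B3LYP-D3(BJ)/def2-SVP and stay the same at both levels; reaction energies are differences between the separate, relaxed molecules of the two sides. From B3LYP/def2-SVP to B3LYP-D3(BJ)/def2-SVP this step's reaction energy goes from -3.5 kcal/mol to 3.8 kcal/mol; that is a shift of +7.3 kcal/mol; the reaction energy's sign turns between the two levels. Among the 149 steps counted for this class, the same change of level shifts the reaction energy by +8.0 kcal/mol in the median, by +7.2 kcal/mol to +9.4 kcal/mol in eight of ten; this step is among those counted and lies inside that span. As to a further step of the class, the reaction energy at B3LYP-D3(BJ)/def2-SVP is estimated as the one at B3LYP/def2-SVP plus 8.0 kcal/mol, allowing 1.4 kcal/mol, as far as that span reaches from the median; the margin is on the shift between the two levels alone, not on how accurate either level is. For this step the rule yields -3.5 kcal/mol plus 8.0 kcal/mol, that is 4.5 kcal/mol; the value computed at B3LYP-D3(BJ)/def2-SVP is 3.8 kcal/mol; the difference, 0.7 kcal/mol, is inside the margin.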